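`N#C[C:9](C#N)=[CH:5][CH2:3][N:4]=[N+:1]=[N-:7]>>N#C[C:9](C#N)([CH:5]=[CH2:3])[N:7]=[N+:1]=[N-:4]`

`CC(C)[C:9](C(C)C)=[CH:5][CH2:3][N:4]=[N+:1]=[N-:7]>>CC(C)[C:9](C(C)C)([CH:5]=[CH2:3])[N:7]=[N+:1]=[N-:4]`

Each of the two reactions drawn here, read from left to right, is a [3,3]-sigmatropic shift of an allylic azide (Winstein rearrangement).

The reacting atoms are the same in the cyano member and the isopropyl member: three carbons, C3, C5 and C9, and the three nitrogens of the azide group, N4, N1 and N7. In each reactant C3 is a methylene carbon bonded to N4 of the azide group, whose central atom is N1 and whose free end is N7. C5 carries one hydrogen and has a single bond to C3 and a double bond to C9. In both reactions N7-C9 forms and N4-C3 breaks; C5-C9 drops to a single bond and C3-C5 rises to a double bond. The one thing changed is the pair of groups on C9: two cyano groups in the cyano member, two isopropyl groups in the isopropyl member. These groups sit directly on a reacting atom, the carbon that receives the new bond to nitrogen, and neither group has a bond that forms or breaks. In each product C9 bears the azide group through N7, with N4 as its free end; the other substituents on C9 are the two unchanged groups and a vinyl group, built from C5 and the terminal methylene carbon C3.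

Every barrier below is an electronic energy at B3LYP-D3(BJ)/def2-SVP; for either member a barrier is the height above the reactant at its lowest located minimum; gaps of 1.0 kcal/mol or less are left uncalled; the geometries come from the gas phase for both media.

The cyano member's barrier stands at 32.3 kcal/mol and the isopropyl member's at 23.3 kcal/mol in the gas phase: the isopropyl member has the lower barrier, by 9.0 kcal/mol.

In a conductor-like polarizable continuum model of toluene, the cyano member has a barrier of 32.9 kcal/mol and the isopropyl member one of 22.5 kcal/mol; the isopropyl member's is the lower by 10.4 kcal/mol.

Set against the gas phase, the conductor-like model of toluene moves the cyano member's barrier by +0.6 kcal/mol and the isopropyl member's by -0.8 kcal/mol; the gap, the isopropyl member's barrier less the cyano member's, goes from -9.0 kcal/mol to -10.4 kcal/mol: a move of 1.4 kcal/mol.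

Across 106 counted pairs of 82 reactions in this class, a gap moves by 0.7 kcal/mol in the median where a barrier moves by 0.8 kcal/mol (sizes alone), and by 1.0 kcal/mol or less in eight pairs of ten; the order that is called in the gas phase, in 92 pairs, stands in the conductor-like model of toluene in 91, is turned round in none and is too close to call in 1; the count takes in this pair too.

Should a further pair of this class come up, the gap in the gas phase carries over to the conductor-like model of toluene as it is, within 1.0 kcal/mol in eight cases of ten; the barriers themselves move somewhat further: 0.8 kcal/mol in the median against 0.7 kcal/mol, less than twice as far; the 1.0 kcal/mol comes from the spread of the gaps' moves and says nothing of the error of the continuum model.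

The gap of this pair moves by 1.4 kcal/mol, which lies beyond the 1.0 kcal/mol that covers eight cases of ten; and the order stands: the lower barrier is the isopropyl member's in the gas phase and in the conductor-like model of toluene.

How often such an estimate holds was counted on some computed cases of the class; for further cases it may hold less often.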